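`C[C:9](C)=[S+:7][O-:4].CC(C)[C:6]#[CH:8]`

Five atoms make up the ring in which the bonds change: C9, S7, O4, C8 and C6. Three of them come from one molecule and two from the other, and the whole reaction as drawn is `C[C:9](C)=[S+:7][O-:4].CC(C)[C:6]#[CH:8]>>CC(C)[C:6]1=[CH:8][O:4][S:7][C:9]1(C)C`. As drawn, from left to right, this step is a 1,3-dipolar cycloaddition of a sulfine (a thiocarbonyl oxide) to an alkyne.

I read the drawing the way I read any scheme, atom by atom. On the left, C9 carries two methyl groups and is double-bonded to S7. S7 has a formal plus charge and holds O4, which has a formal minus charge. In the alkyne, C6 carries the isopropyl group and C8 carries the hydrogen, with a triple bond between them.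

Two bonds form, C9-C6 and O4-C8. C9-S7 drops to a single bond. C6-C8 is drawn triple on the left and double on the right. S7-O4 is drawn single on both sides. The formal charges are gone on the right. The product is a five-membered ring of three carbons, one sulfur and one oxygen, with a double bond in it. C9 keeps its two methyl groups and has four neighbours there, with S7 and C6 as the other two. C8 keeps its hydrogen and sits between C6 and O4.

Energies come next, and barriers are counted from the complex of the two partners; unless something else is named they are given in electronic energy, in the gas phase, at B3LYP-D3(BJ)/def2-SVP. For the new bonds, by bond order is meant the Wiberg bond order in the IAO basis.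

Now to the atoms that meet in the calculation, C9 with C6 and O4 with C8. At 25% of the stretch of the path in which the bonds change the electronic energy at B3LYP-D3(BJ)/def2-SVP in the gas phase is 19.7 kcal/mol above the complex of the two partners, with C9-C6 at 2.47 Å (bond order 0.16), O4-C8 at 2.21 Å (0.19).

Where does the transition state lie? The transition state comes at 39% of the stretch of the path in which the bonds change. How far have the bond changes come there? Judged by how far the bond changes have come at the transition state, 32% on average (under 40% early, over 60% late), the transition state is early; the per cent of the stretch says where it lies on the way, which is another measure. How high does the transition state stand? The calculation finds a barrier of 22.3 kcal/mol in electronic energy above the complex of the two partners at B3LYP-D3(BJ)/def2-SVP in the gas phase. Beside it stands a barrier of 30.1 kcal/mol in electronic energy above the complex of the two partners at ωB97M-V/def2-TZVP//B3LYP-D3(BJ)/def2-SVP in the gas phase. The path runs in one stage.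

Beyond the transition state, the same four atoms are the ones to look at: C9 with C6, O4 with C8. At 98% of the stretch of the path in which the bonds change the electronic energy at B3LYP-D3(BJ)/def2-SVP in the gas phase is 32.8 kcal/mol below the complex of the two partners, with C9-C6 at 1.66 Å (bond order 0.92), O4-C8 at 1.41 Å (1.02). The point at 98% of that stretch is not the path's end: its energy stands 16.6 kcal/mol above the minimum at the product end of the path. The calculation also has a reaction energy in electronic energy between the minima at the two ends of the path at B3LYP-D3(BJ)/def2-SVP in the gas phase that comes to -49.4 kcal/mol. The def2-SVP basis is too small for the bonds of oxidised sulfur. This step's reaction energy is better taken from ωB97M-V/def2-TZVP, which on the same geometries gives -40.2 kcal/mol.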